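The bonds that have to go in `CC[n:1]1[n:8][c:5](CC(C)C)[o:7][c:4]1=O>>CC[N-:1][N+:8]#[C:5]CC(C)C.O=[C:4]=[O:7]` are C5-O7 and N1-C4, and nothing has to be made between atoms that started apart. The starting material is a neutral five-membered ring built from N1, N8, C5, O7 and C4, with the two nitrogens side by side. C4 is the ring's carbonyl carbon: it carries an oxygen outside the ring and sits between N1 and O7. C5 sits between O7 and N8 and is joined to N8 by the ring's carbon-nitrogen double bond. N1 carries an ethyl group, and C5 carries an isobutyl group, attached through its methylene carbon. Cutting the ring at those two places gives two molecules. One is carbon dioxide, made up of C4, O7 and the carbonyl oxygen, in which C4-O7 rises to a double bond. The other is an open chain in which C5 and N8 now share a triple bond, with a positive charge on N8 and a negative charge on N1.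

For this reaction's class there is a card (the numbers of one class's reactions, counted together), made from 34 reactions that we computed ourselves; as drawn, each is a loss of carbon dioxide from a 1,3,4-oxadiazol-2(3H)-one to a nitrile imine; without exception they start from a 3-methyl-1,3,4-oxadiazol-2-one with a group at position 5, a 3-ethyl-1,3,4-oxadiazol-2-one with a carbon group at position 5, a 5-methyl or 5-phenyl-1,3,4-oxadiazol-2-one with a group on nitrogen 3, or a 5-methyl-3-phenyl-1,3,4-oxadiazol-2-one with a group in the meta position. Energies are electronic energies at ωB97M-V/def2-TZVP//B3LYP-D3(BJ)/def2-SVP in the gas phase; a barrier counts from the minimum at the reactant end of the path. The card's barriers: median 58.8 kcal/mol; eight in ten from 57.0 kcal/mol to 61.1 kcal/mol. The card checks itself: one member is left out and estimated by the median of the rest, and so each in turn; the mean miss is 1.6 kcal/mol, and for 79% of the members the estimate comes within two kcal/mol. Without this reaction in the count the card's median, its estimate, is 58.8 kcal/mol. The calculation on this reaction itself puts the barrier at 57.8 kcal/mol. This barrier lies inside the span in which eight of ten of the card's barriers lie. Estimate and calculation lie 1.0 kcal/mol apart, the estimate too high; on the mean the card errs by 1.6 kcal/mol, so this miss is the smaller. At the saddle point, the card has C5-O7 between 2.30 Å and 2.52 Å in eight of ten reactions and estimates 2.47 Å; calculated: 2.52 Å; the card has N1-C4 between 1.65 Å and 1.76 Å in eight of ten reactions and estimates 1.67 Å; calculated: 1.65 Å.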